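`O[C:5]1([CH2:8][OH:4])C[CH2:3]1`

I start with the bonds. C3-H3 breaks. O4-H4 breaks. C8-C5 breaks. H4-H3 forms. That is the whole ledger of single bonds, and I commit to it.

Now the structure. The reactant is `O[C:5]1([CH2:8][OH:4])C[CH2:3]1`. C5 is a ring carbon of a cyclopropane. It bears a hydroxyl group and the side chain through C8. C8 carries O4, and O4 carries H4. C3 is the ring neighbour of C5, and H3 sits on C3.

What leaves? H4 and H3 join and go off as `[H][H]`. C8 and O4 go off as `[CH2:8]=[O:4]`; there O4-C8 rises to a double bond. What stays is `O[C:5]1=[CH:3]C1`; there C5-C3 rises to a double bond inside the small ring. One molecule becomes three.

I trace the reacting atoms: H4, O4, C8, C5, C3, H3, and back to H4. At the saddle point these atoms form a ring of six. Good, the count is right.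

The saddle point and the minima on both sides were optimised at B3LYP-D3(BJ)/def2-SVP. The other levels are single points on those geometries.

My questions, then. How high is the climb at the level of the geometries? What do the two other functionals with their own basis set give for the same saddle point? How much does the number move from one level to the next?

I need a convention before any energy: what follows is electronic energy at B3LYP-D3(BJ)/def2-SVP in the gas phase wherever nothing else is named, with each barrier counted from the minimum at the reactant end of the path.

The barriers come now. The calculation gives a 100.1 kcal/mol barrier in electronic energy above the minimum at the reactant end of the path at B3LYP-D3(BJ)/def2-SVP in the gas phase. With the next functional the calculation gives a 109.9 kcal/mol barrier in electronic energy above the minimum at the reactant end of the path at M06-2X/def2-TZVP//B3LYP-D3(BJ)/def2-SVP in the gas phase. With the third it gives a 110.6 kcal/mol barrier in electronic energy above the minimum at the reactant end of the path at ωB97M-V/def2-TZVP//B3LYP-D3(BJ)/def2-SVP in the gas phase.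

Now the reaction energies, in the same order of levels. The calculation gives a reaction energy of 72.4 kcal/mol in electronic energy between the minima at the two ends of the path at B3LYP-D3(BJ)/def2-SVP in the gas phase. Next comes a reaction energy of 75.9 kcal/mol in electronic energy between the minima at the two ends of the path at M06-2X/def2-TZVP//B3LYP-D3(BJ)/def2-SVP in the gas phase. Then comes a reaction energy of 76.6 kcal/mol in electronic energy between the minima at the two ends of the path at ωB97M-V/def2-TZVP//B3LYP-D3(BJ)/def2-SVP in the gas phase.

Now the shifts against the level of the geometries. By the calculation, going from B3LYP-D3(BJ)/def2-SVP to M06-2X/def2-TZVP//B3LYP-D3(BJ)/def2-SVP, in electronic energy in the gas phase, raises the barrier, counted from the minimum at the reactant end of the path, by 9.8 kcal/mol. Likewise, going from B3LYP-D3(BJ)/def2-SVP to ωB97M-V/def2-TZVP//B3LYP-D3(BJ)/def2-SVP, in electronic energy in the gas phase, raises the barrier, counted from the minimum at the reactant end of the path, by 10.5 kcal/mol.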